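Reading the pair first: `Cc1ccc([N:8]=[N+:3]=[N-:4])cc1` and `O=[N+]([O-])[CH:5]=[CH2:6]`. N8 is the nitrogen that carries the aromatic ring, and that ring has a methyl group para to N8. N3 sits in the middle of the three-nitrogen chain and carries a formal plus charge as drawn. N4 is the terminal nitrogen, with no substituent and a formal minus charge. On the alkene, C5 carries the nitro group and one hydrogen, and C6 is the unsubstituted methylene end. Each molecule has two ends that can bond, so there are two ways to line them up.

First way, drawn out: `Cc1ccc([N:8]=[N+:3]=[N-:4])cc1.O=[N+]([O-])[CH:5]=[CH2:6]>>Cc1ccc([N:8]2[N:3]=[N:4][CH2:6][C@H:5]2[N+](=O)[O-])cc1`. Here N8-C5 forms and N4-C6 forms, and the product is `Cc1ccc(N2N=NC[C@H]2[N+](=O)[O-])cc1`. The nitro-bearing carbon ends up bonded to the aryl-bearing nitrogen, and that gives this path its name: substituted carbon at substituted nitrogen. Second way: `Cc1ccc([N:8]=[N+:3]=[N-:4])cc1.O=[N+]([O-])[CH:5]=[CH2:6]>>Cc1ccc([N:8]2[N:3]=[N:4][C@@H:5]([N+](=O)[O-])[CH2:6]2)cc1`. Here N8-C6 forms and N4-C5 forms, and the product is `Cc1ccc([N:8]2[CH2:6][C@H:5]([N+](=O)[O-])[N:4]=[N:3]2)cc1`. The nitro-bearing carbon now ends up bonded to the terminal nitrogen: substituted carbon at terminal nitrogen. Call these the first path and the second path. Either way two bonds form, a five-membered ring closes and both C5-C6 and N8-N3 drop to single bonds. The same atoms make up each ring, and what differs is which ends are joined.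

The forecaster reasoned that the nitro group would make the alkene a good acceptor and a poor donor. It thought that the controlling interaction would be donation from the azide's filled orbital into the alkene's empty orbital. It mistakenly assumed that N4 would carry the largest share of that filled orbital, which in an azide is largest on the substituted nitrogen, here N8. The forecaster expected the empty orbital to sit mainly on C6. From its premise about N4, the forecaster reasoned that matching those two ends would pair N4 with C6 and leave N8 for C5. It judged that the other pairing would put N4 on the carbon least ready to take a nucleophile. It reasoned that keeping the aryl ring away from the nitro group would be too small a gain to make up for that supposed mismatch. The forecaster expected that the first path would have the lower barrier, and it guessed a size for the gap.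

Unless the sentence names something else, read every energy as electronic energy at ωB97M-V/def2-TZVP on geometries from B3LYP-D3(BJ)/def2-SVP in the gas phase and every barrier as measured from the separated molecules. On the direction: the blind forecast that the substituted carbon at substituted nitrogen path would have the lower barrier does not hold: the barrier in electronic energy above the separated molecules at ωB97M-V/def2-TZVP//B3LYP-D3(BJ)/def2-SVP in the gas phase on the substituted carbon at terminal nitrogen path, 14.7 kcal/mol, is lower than that on the substituted carbon at substituted nitrogen path, 16.0 kcal/mol. The blind forecast of 3.0 kcal/mol for the gap by which the substituted carbon at substituted nitrogen path would lie below the other, both barriers taken in electronic energy above the separated molecules at ωB97M-V/def2-TZVP//B3LYP-D3(BJ)/def2-SVP in the gas phase, came out 4.3 kcal/mol too large. As a single gap, the barrier in electronic energy above the separated molecules at ωB97M-V/def2-TZVP//B3LYP-D3(BJ)/def2-SVP in the gas phase of the substituted carbon at terminal nitrogen path lies 1.3 kcal/mol below that of the substituted carbon at substituted nitrogen path. The substituted carbon at terminal nitrogen path is favoured over the substituted carbon at substituted nitrogen path, of the paths computed. The levels tried split on which path comes out ahead, and this verdict is the one at ωB97M-V/def2-TZVP.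

Now the transition states. On the first path the reacting atoms N8, N3, N4, C6 and C5 form a ring of five atoms there. For the bonds and atoms that come next, the bond orders are of Wiberg's kind, in the IAO basis and the charges are IAO charges, at B3LYP-D3(BJ)/def2-SVP. How far has each new bond come? On the first path, N8-C5 stands at 29% of its change in bond order at the transition state of the substituted carbon at substituted nitrogen path, and N4-C6 stands at 45% of its change in bond order. At the transition state of the substituted carbon at substituted nitrogen path, N4-C6 is further along than N8-C5. On the second path, N8-C6 stands at 43% of its change in bond order at the transition state of the substituted carbon at terminal nitrogen path, and N4-C5 stands at 32% of its change in bond order. For the position along the path, the transition state is early in both paths.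

What do the two alkene carbons carry at that point? The first path has -0.09 e on C5 at the transition state of the substituted carbon at substituted nitrogen path and -0.26 e on C6. The second path has -0.13 e on C5 at the transition state of the substituted carbon at terminal nitrogen path and -0.23 e on C6. At the two outer nitrogens, the two paths are about the same in the charge on N8 and the charge on N4, all at the transition state.

And the two ring products? The reaction energy in electronic energy between the separate, relaxed molecules of the two sides at ωB97M-V/def2-TZVP//B3LYP-D3(BJ)/def2-SVP in the gas phase on the substituted carbon at terminal nitrogen path, -29.3 kcal/mol, is higher than that on the substituted carbon at substituted nitrogen path, -32.0 kcal/mol. One last look, at the level that supplied the geometries: the barrier in electronic energy above the separated molecules at B3LYP-D3(BJ)/def2-SVP in the gas phase on the substituted carbon at substituted nitrogen path, 9.5 kcal/mol, and that on the substituted carbon at terminal nitrogen path, 10.0 kcal/mol, are about the same.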